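What has to happen to the bonds in `COC/[CH:6]=[CH:9]\[CH2:1][O:5][CH:2]=[CH2:7]>>COC[C@H:6]([CH2:7][CH:2]=[O:5])[CH:9]=[CH2:1]`, and how high is the barrier for it?

Start with the bonds to be made and broken: C7-C6 forms and O5-C1 breaks. To see how those two events connect, read the reactant along its chain. The methoxymethyl group stands on C6, and C6 is double-bonded to C9. C9 is joined to the methylene carbon C1, and C1 is joined to the ether oxygen O5. O5 is joined to C2, and C2 is double-bonded to the methylene end C7. That makes an open chain of six atoms, with C6 at one end and C7 at the other, and the two ends share no bond in the reactant. As drawn, the methoxymethyl group and C1 stand on the same side of the double bond between C6 and C9.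

Now do the valence bookkeeping. C6 takes on a new partner in C7, so C9-C6 drops to a single bond. C1 has lost its oxygen and needs a new bond, so C1-C9 rises to a double bond. At the other end, C7 has its new partner in C6, so C7-C2 drops to a single bond. O5 has lost C1, so C2-O5 rises to a double bond. Read the product off that result. C2 and O5 are now an aldehyde group, joined through the methylene carbon C7 to C6. C9 and C1 are now a vinyl group on C6. C6 carries a hydrogen, the methoxymethyl group, C7 and C9, which are four different substituents, so the product has a stereocentre at C6. The methoxymethyl group comes through untouched. All these changes belong to the same step, and at its transition state the reacting atoms form a ring of six atoms, in a boat shape.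

No structure was relaxed in a solvent: each number there rests on single points at the gas-phase geometries and is set against the gas phase; energies are electronic, at B3LYP-D3(BJ)/def2-SVP, the barrier counted from the minimum at the reactant end of the path; 0.5 kcal/mol or less counts as about the same. The calculation finds a barrier of 31.5 kcal/mol in the gas phase for this step. In the conductor-like model acetonitrile lowers the barrier by 0.9 kcal/mol and toluene lowers it by 0.5 kcal/mol: the second counts as about the same as in the gas phase. In SMD acetonitrile lowers the barrier by 0.6 kcal/mol and toluene lowers it by 0.5 kcal/mol: the second counts as about the same as in the gas phase. Which of the two continuum models is used, the conductor-like one or SMD, moves the barrier by no more than 0.5 kcal/mol for either solvent. Charges are IAO charges. The labelled atoms are the six of the chain as drawn, C6, C9, C1, O5, C2 and C7: C7-C6 forms, O5-C1 breaks, C2-O5 rises to a double bond, C1-C9 rises to a double bond, C7-C2 drops to a single bond and C9-C6 drops to a single bond. Signs aside, the labelled atoms bear 0.16 e more charge at the transition state than at the reactant end of the path. Take 100 steps computed alike whose labelled atoms bear over 0.10 e more charge, signs aside, at the transition state: acetonitrile in the conductor-like model lowers the barrier in 64 of them, leaves it about the same in 20 and raises it in 16; this step is among the 64 with the lower barrier; in SMD acetonitrile lowers this step's barrier.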